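How high is the barrier for this azide and this alkene, and how far does that number differ from one level of theory to another?

Let us start from the bonds, which can be read from the step as drawn, `Clc1ccccc1[N:8]=[N+:2]=[N-:7].C1C[CH:1]=[CH:6]O1>>Clc1ccccc1[N:8]1[N:2]=[N:7][C@@H:1]2CCO[C@H:6]12`: N8-C6 forms and N7-C1 forms. C6-C1 drops to a single bond, and N8-N2 drops to a single bond. The step drawn here, read from left to right, is a 1,3-dipolar cycloaddition of an azide to an alkene. The azide nitrogen N8 carries the benzene ring with its chlorine, and C6 is the alkene carbon joined to the ring oxygen. In the product, N8, N2, N7, C1 and C6 make up a new five-membered ring, fused to the ring that holds the oxygen. At the saddle point, the reacting atoms form a ring of five atoms.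

That saddle point and the minima on both sides were optimised at B3LYP-D3(BJ)/def2-SVP. Every other level here is a single point on those geometries. Two questions are open now. How high does the saddle point stand at each level? And how far does each of those numbers lie from the number at the level of the geometry?

What follows is electronic energy at B3LYP-D3(BJ)/def2-SVP in the gas phase, with each barrier counted from the separated molecules, wherever nothing else is named. For the azide and the alkene to react, the calculation finds a barrier of 8.5 kcal/mol at B3LYP-D3(BJ)/def2-SVP in the gas phase, in electronic energy, above the separated molecules. Now take the single point that keeps the basis set of the optimisation and changes the functional: the step has a barrier of 12.7 kcal/mol at ωB97X-D/def2-SVP//B3LYP-D3(BJ)/def2-SVP in the gas phase, in electronic energy, above the separated molecules. The next single point, with a new functional and a new basis set, assigns the same saddle point a barrier of 14.7 kcal/mol at ωB97M-V/def2-TZVP//B3LYP-D3(BJ)/def2-SVP in the gas phase, in electronic energy, above the separated molecules. The remaining one, with a functional and a basis set of its own, returns a barrier of 14.0 kcal/mol at M06-2X/6-311+G(d,p)//B3LYP-D3(BJ)/def2-SVP in the gas phase, in electronic energy, above the separated molecules.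

Now the two ends of the step, in the same order of levels. The optimisation level itself gives a -33.9 kcal/mol reaction energy at B3LYP-D3(BJ)/def2-SVP in the gas phase, in electronic energy, between the separate, relaxed molecules of the two sides. Beside it stands a -41.0 kcal/mol reaction energy at ωB97X-D/def2-SVP//B3LYP-D3(BJ)/def2-SVP in the gas phase, in electronic energy, between the separate, relaxed molecules of the two sides. The next single point yields a -38.5 kcal/mol reaction energy at ωB97M-V/def2-TZVP//B3LYP-D3(BJ)/def2-SVP in the gas phase, in electronic energy, between the separate, relaxed molecules of the two sides. The remaining one yields a -38.3 kcal/mol reaction energy at M06-2X/6-311+G(d,p)//B3LYP-D3(BJ)/def2-SVP in the gas phase, in electronic energy, between the separate, relaxed molecules of the two sides.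

That leaves your second question, how far each barrier lies from the one at the level of the geometry. Begin with the single point that shares its basis set. With B3LYP-D3(BJ)/def2-SVP as the reference, ωB97X-D/def2-SVP//B3LYP-D3(BJ)/def2-SVP gives a barrier, counted from the separated molecules, that is 4.2 kcal/mol higher, in electronic energy in the gas phase. Then comes the next single point in our order. With B3LYP-D3(BJ)/def2-SVP as the reference, ωB97M-V/def2-TZVP//B3LYP-D3(BJ)/def2-SVP gives a barrier, counted from the separated molecules, that is 6.2 kcal/mol higher, in electronic energy in the gas phase. And now the remaining one. With B3LYP-D3(BJ)/def2-SVP as the reference, M06-2X/6-311+G(d,p)//B3LYP-D3(BJ)/def2-SVP gives a barrier, counted from the separated molecules, that is 5.5 kcal/mol higher, in electronic energy in the gas phase.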